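Two bonds have to be broken in `C[C@H:4]1[CH:1]=[C:8](c2ccc(C#N)cc2)[CH2:6][C:5]1=[O:3]>>C/[CH:4]=[CH:1]/[C:8](c1ccc(C#N)cc1)=[CH2:6].[C-:5]#[O+:3]`: C4-C5 and C6-C5. Both run from the carbonyl carbon C5 to its ring neighbours, and C5 departs with O3 as carbon monoxide. No new bond joins atoms that were unbonded in the reactant. What has to be made is bond order within the existing skeleton. C4-C1 rises to a double bond, C8-C6 rises to a double bond, and C1-C8 drops to a single bond. The carbon-oxygen bond C5-O3 is drawn double in the reactant and triple in `[C-]#[O+]`.

Reading round the five-membered ring of `C[C@H:4]1[CH:1]=[C:8](c2ccc(C#N)cc2)[CH2:6][C:5]1=[O:3]`, C5 bears O3 and is joined to C4 and C6. C4 carries the methyl group and one hydrogen, and it is the stereocentre of the reactant. C1 carries one hydrogen and is doubly bonded to C8. C8 carries the phenyl ring with the cyano group para to the point of attachment, and C6 is a methylene carbon. C1 and C8 are each two bonds from C5. The ring is absent from the product: the diene `[CH2:6]=[C:8](/[CH:1]=[CH:4]/C)c1ccc(C#N)cc1` is an open chain that runs from the methyl group through C4, C1 and C8 to the methylene end C6, with the aryl group on C8. C4 is a doubly bonded carbon in the diene, and as drawn the methyl group and C8 stand trans across C4-C1. The bonds of the aryl ring and the cyano group stay off the list of those that change.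

Each number in a solvent rests on single points at the gas-phase geometries, in electronic energy at B3LYP-D3(BJ)/def2-SVP, and is set against the gas phase; the barrier is counted from the minimum at the reactant end of the path; up to 0.5 kcal/mol counts as about the same. For the loss of C5 and O3 from the ring, the calculation finds a barrier of 52.4 kcal/mol in the gas phase. In acetonitrile the conductor-like model raises the barrier by 2.2 kcal/mol and SMD raises it by 3.7 kcal/mol. In toluene the conductor-like model raises the barrier by 1.2 kcal/mol and SMD raises it by 2.6 kcal/mol. In the conductor-like model the barrier comes out 1.0 kcal/mol higher in acetonitrile than in toluene. The charges are IAO charges. The labelled atoms are the ring atoms C4, C1, C8, C6 and C5 of the drawn ketone and its oxygen O3: at them C4-C5 and C6-C5 break, C4-C1 and C8-C6 rise to double bonds, C1-C8 drops to a single bond, and C5-O3 becomes the triple bond of carbon monoxide. At the transition state the labelled atoms bear 0.42 e less charge, signs aside, than at the reactant end of the path. In every 100 steps computed alike whose labelled atoms bear over 0.10 e less charge, signs aside, at the transition state, acetonitrile in the conductor-like model lowers the barrier in 31, raises it in 34 and leaves it about the same in 35: this step belongs to the 34 with the higher barrier; in SMD acetonitrile raises this step's barrier.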